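`CC(C)C[C@@H:9]1[CH:1]=[CH:8][CH2:7][S@:2](=O)[O:3]1`

I start with the drawing. C9 carries an isobutyl group, and it is bonded to O3 and C1. C7 is a methylene carbon between C8 and S2. S2 holds O3 and one oxygen outside the ring. C1 and C8 share the double bond. That makes a ring of six atoms. I write the step out: `CC(C)C[C@@H:9]1[CH:1]=[CH:8][CH2:7][S@:2](=O)[O:3]1>>CC(C)C/[CH:9]=[CH:1]/[CH:8]=[CH2:7].O=[S:2]=[O:3]`.

What changes? C7-S2 breaks. C9-O3 breaks. C1-C9 rises to a double bond, and so does C7-C8. C8-C1 drops to a single bond. O3-S2 rises to a double bond. The sulfur leaves with both its oxygens. The step drawn here, read from left to right, is a retro-hetero-Diels-Alder loss of sulfur dioxide from a sultine to a diene. The transition state is a ring of six reacting atoms, endo in shape.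

How high should this be? A forecaster with only the structures would start from the ring. The forecaster judged the ring weak and thermally fragile. It reasoned that an adduct of a diene with sulfur dioxide should be only weakly bound. The forecaster thought the C7-S2 bond would loosen with help from the sulfur lone pair. The isobutyl group on C9 should also weaken C9-O3 slightly.

What about the end point? The forecaster argued that two sigma bonds were traded for two pi bonds plus conjugation. It thought sulfur dioxide a stable fragment, but it reasoned that the sigma bonds should outweigh this. The step should therefore sit uphill in electronic energy.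

Now I need numbers. The level is ωB97M-V/def2-TZVP//B3LYP-D3(BJ)/def2-SVP in the gas phase and the energies are given in electronic energy, unless something else is named; a barrier is counted from the reactant at its lowest located minimum. For the height of the saddle point, the calculation gives a barrier in electronic energy above the reactant at its lowest located minimum at ωB97M-V/def2-TZVP//B3LYP-D3(BJ)/def2-SVP in the gas phase that comes to 20.5 kcal/mol. The blind forecast of 23.0 kcal/mol for the barrier in electronic energy above the reactant at its lowest located minimum at ωB97M-V/def2-TZVP//B3LYP-D3(BJ)/def2-SVP in the gas phase lies 2.5 kcal/mol over the calculated value.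

Where does the count begin? The minimum at the reactant end of the path is a starting point of its own, and from it I read a barrier in electronic energy above the minimum at the reactant end of the path at ωB97M-V/def2-TZVP//B3LYP-D3(BJ)/def2-SVP in the gas phase that comes to 20.5 kcal/mol.

Now the level. Keeping the structures of the saddle point and of the minima on both sides as B3LYP-D3(BJ)/def2-SVP gave them, the barrier in electronic energy above the reactant at its lowest located minimum in the gas phase is 16.8 kcal/mol at B3LYP-D3(BJ)/def2-SVP, 11.4 kcal/mol at B3LYP-D3(BJ)/def2-TZVP, 22.9 kcal/mol at M06-2X/6-311+G(d,p), 16.8 kcal/mol at PBE0-D3(BJ)/def2-TZVP and 20.5 kcal/mol at ωB97M-V/def2-TZVP. I take the shifts one by one, each against the level of the geometry. I hold the functional fixed at the start: going from B3LYP-D3(BJ)/def2-SVP to B3LYP-D3(BJ)/def2-TZVP//B3LYP-D3(BJ)/def2-SVP, in electronic energy in the gas phase, lowers the barrier, counted from the reactant at its lowest located minimum, by 5.4 kcal/mol. Then I change it: going from B3LYP-D3(BJ)/def2-SVP to M06-2X/6-311+G(d,p)//B3LYP-D3(BJ)/def2-SVP, in electronic energy in the gas phase, raises the barrier, counted from the reactant at its lowest located minimum, by 6.1 kcal/mol. And a third swap: going from B3LYP-D3(BJ)/def2-SVP to PBE0-D3(BJ)/def2-TZVP//B3LYP-D3(BJ)/def2-SVP, in electronic energy in the gas phase, moves the barrier, counted from the reactant at its lowest located minimum, by 0.0 kcal/mol, which counts as about the same.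

Now the end of the step. The calculation finds a reaction energy in electronic energy between the minima at the two ends of the path at ωB97M-V/def2-TZVP//B3LYP-D3(BJ)/def2-SVP in the gas phase that comes to 4.5 kcal/mol. I also get a reaction energy in electronic energy between the minima at the two ends of the path at B3LYP-D3(BJ)/def2-SVP in the gas phase that comes to 6.3 kcal/mol. Then comes a reaction energy in electronic energy between the separate, relaxed molecules of the two sides at ωB97M-V/def2-TZVP//B3LYP-D3(BJ)/def2-SVP in the gas phase that comes to 6.8 kcal/mol. The blind forecast of 9.0 kcal/mol for the reaction energy in electronic energy between the separate, relaxed molecules of the two sides at ωB97M-V/def2-TZVP//B3LYP-D3(BJ)/def2-SVP in the gas phase lies 2.2 kcal/mol over the calculated value.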